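The ring of atoms in which the bonds change can be read from the reaction as drawn, `C1CC1[N+:2](=[CH2:5])[O-:1].CC/[CH:3]=[N:4]/C>>CC[C@H:3]1[CH2:5][N:2](C2CC2)[O:1][N:4]1C`. At the saddle point the reacting atoms form a ring of five atoms: O1, N2 and C5 come from `[CH2:5]=[N+:2]([O-:1])C1CC1`, and C3 and N4 from `CC/[CH:3]=[N:4]/C`. As drawn, from left to right, this step is a 1,3-dipolar cycloaddition of a nitrone to an imine. This way round is one of two ways in which these two partners could add; calculation alone does not settle which way such partners take in an experiment. In the drawn nitrone, N2 carries the positive formal charge and O1 the negative one, N2 is double-bonded to the methylene carbon C5, and a cyclopropyl ring stands on N2. In the imine, C3 bears an ethyl group and N4 a methyl group. Two bonds form, C5-C3 and O1-N4. C5-N2 drops to a single bond, and C3-N4 drops to a single bond. In the product, `CC[C@H:3]1[CH2:5][N:2](C2CC2)[O:1][N:4]1C`, the atoms C3, C5, N2, O1 and N4 close a five-membered ring. The shape of the transition state is exo.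

The saddle point and the minima on both sides were optimised at B3LYP-D3(BJ)/def2-SVP, and every other level below is a single point on those geometries. How high is the barrier at the geometry's own level? How far from that number do the other levels stand, and what does each give for the reaction energy? The setting, unless another is named: electronic energy, B3LYP-D3(BJ)/def2-SVP, the gas phase, with a barrier measured from the separated molecules. The geometry's own level gives the step a 24.1 kcal/mol barrier in electronic energy above the separated molecules at B3LYP-D3(BJ)/def2-SVP in the gas phase. Beside that barrier stands a reaction energy that comes to 2.9 kcal/mol in electronic energy between the separate, relaxed molecules of the two sides at B3LYP-D3(BJ)/def2-SVP in the gas phase.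

The family of levels built on the same hybrid method comes next, and its first member gives a 31.8 kcal/mol barrier in electronic energy above the separated molecules at B3LYP/def2-SVP//B3LYP-D3(BJ)/def2-SVP in the gas phase. With it goes a reaction energy that comes to 9.2 kcal/mol in electronic energy between the separate, relaxed molecules of the two sides at B3LYP/def2-SVP//B3LYP-D3(BJ)/def2-SVP in the gas phase. The dispersion term is the one thing that separates this level from the geometry's own. At B3LYP-D3(BJ)/def2-SVP, in electronic energy, the D3(BJ) dispersion term lowers the barrier, counted from the separated molecules, by 7.7 kcal/mol.

Another basis set comes next, still with the dispersion term absent, and the step then has a 30.4 kcal/mol barrier in electronic energy above the separated molecules at B3LYP/6-31G(d)//B3LYP-D3(BJ)/def2-SVP in the gas phase. Beside it stands a reaction energy that comes to 7.3 kcal/mol in electronic energy between the separate, relaxed molecules of the two sides at B3LYP/6-31G(d)//B3LYP-D3(BJ)/def2-SVP in the gas phase. With B3LYP-D3(BJ)/def2-SVP as the reference, B3LYP/6-31G(d)//B3LYP-D3(BJ)/def2-SVP gives a barrier, counted from the separated molecules, that is 6.3 kcal/mol higher, in electronic energy in the gas phase.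

The dispersion term is then restored, on yet another basis set, and the calculation arrives at a 28.3 kcal/mol barrier in electronic energy above the separated molecules at B3LYP-D3(BJ)/def2-TZVP//B3LYP-D3(BJ)/def2-SVP in the gas phase. Its companion is a reaction energy that comes to 8.5 kcal/mol in electronic energy between the separate, relaxed molecules of the two sides at B3LYP-D3(BJ)/def2-TZVP//B3LYP-D3(BJ)/def2-SVP in the gas phase. With B3LYP-D3(BJ)/def2-SVP as the reference, B3LYP-D3(BJ)/def2-TZVP//B3LYP-D3(BJ)/def2-SVP gives a barrier, counted from the separated molecules, that is 4.2 kcal/mol higher, in electronic energy in the gas phase.

A different functional on that same basis set yields a 25.7 kcal/mol barrier in electronic energy above the separated molecules at PBE0-D3(BJ)/def2-TZVP//B3LYP-D3(BJ)/def2-SVP in the gas phase. With it comes a reaction energy that comes to 0.3 kcal/mol in electronic energy between the separate, relaxed molecules of the two sides at PBE0-D3(BJ)/def2-TZVP//B3LYP-D3(BJ)/def2-SVP in the gas phase. With B3LYP-D3(BJ)/def2-SVP as the reference, PBE0-D3(BJ)/def2-TZVP//B3LYP-D3(BJ)/def2-SVP gives a barrier, counted from the separated molecules, that is 1.6 kcal/mol higher, in electronic energy in the gas phase.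

One further functional remains, on the basis set of the geometry's own level, and it yields a 25.5 kcal/mol barrier in electronic energy above the separated molecules at ωB97X-D/def2-SVP//B3LYP-D3(BJ)/def2-SVP in the gas phase. Beside it stands a reaction energy that comes to -3.0 kcal/mol in electronic energy between the separate, relaxed molecules of the two sides at ωB97X-D/def2-SVP//B3LYP-D3(BJ)/def2-SVP in the gas phase. With B3LYP-D3(BJ)/def2-SVP as the reference, ωB97X-D/def2-SVP//B3LYP-D3(BJ)/def2-SVP gives a barrier, counted from the separated molecules, that is 1.4 kcal/mol higher, in electronic energy in the gas phase.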